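`CC(C)[C@H:3]1[CH2:6][C:5](C(F)(F)F)=[N:4]1>>CC(C)/[CH:3]=[N:4]/[C:5](C(F)(F)F)=[CH2:6]`

`CCC(=O)[C@H:3]1[CH2:6][C:5](C(F)(F)F)=[N:4]1>>CCC(=O)/[CH:3]=[N:4]/[C:5](C(F)(F)F)=[CH2:6]`

One class holds both reactions shown: taken from left to right as drawn, either one is a four-electron ring opening of a 1-azetine.

Both reactions start from the same kind of ring: four atoms, C3, N4, C5 and C6, with a double bond between C5 and N4, a trifluoromethyl group on C5 and two hydrogens on C6. In both, the right-hand side is an open chain with C3, N4, C5 and C6 in a row and C6 as a methylene end. C6-C3 breaks, so the ring opens. N4-C3 rises to a double bond, C6-C5 rises to a double bond, and C5-N4 drops to a single bond. C3 is a stereocentre on the left-hand side and is none on the right-hand side.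

The one thing swapped is the group on C3. In the isopropyl member it is an isopropyl group; in the propanoyl member it is a propanoyl group, a carbonyl group joined to C3 through its carbon and carrying an ethyl group. On both sides of each reaction that group sits directly on C3, an atom whose bonds change: on the left-hand side on the ring carbon of the C6-C3 bond, on the right-hand side on the carbon of the N4-C3 double bond. The carbonyl oxygen of the propanoyl member is two bonds from C3.

A reaction energy is, for both members, the difference between the reactant and the product, each at its lowest located minimum, left-hand side subtracted from right-hand side; the same structures, those optimised at B3LYP-D3(BJ)/def2-SVP, are used at both levels; only the level changes; the reaction energies stay electronic and in the gas phase; lower means more negative or less positive, and a lower member is named only where the two differ by more than 1.0 kcal/mol.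

At M06-2X/def2-TZVP, -7.1 kcal/mol is computed as the reaction energy of the isopropyl member, -6.7 kcal/mol as that of the propanoyl member, 0.4 kcal/mol from each other: no lower member is named.

The isopropyl member's reaction energy at ωB97M-V/def2-TZVP amounts to -5.2 kcal/mol, the propanoyl member's to -4.0 kcal/mol: a difference of 1.2 kcal/mol, and the isopropyl member lies lower.

Subtracting the isopropyl member's reaction energy from the propanoyl member's gives the energy of a formal exchange: the propanoyl member's reaction forwards, the isopropyl member's backwards.

The step from M06-2X/def2-TZVP to ωB97M-V/def2-TZVP changes the reaction energy of the isopropyl member by +1.9 kcal/mol and that of the propanoyl member by +2.7 kcal/mol; the difference was +0.4 kcal/mol and becomes +1.2 kcal/mol: a change of 0.8 kcal/mol.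

For 399 counted pairs from 336 reactions of the class, one reaction energy shifts by 2.1 kcal/mol and a pair's difference by 0.2 kcal/mol (median sizes); in eight pairs out of ten the difference changes by 0.6 kcal/mol at most; for the 296 pairs that can be ranked at M06-2X/def2-TZVP, the ranking at ωB97M-V/def2-TZVP is the same in 273, reversed in none and too close to call in 23; the pairs counted for the class include this pair.

If a pair is a new one of this class, the difference at M06-2X/def2-TZVP serves as the estimate at ωB97M-V/def2-TZVP, to within 0.6 kcal/mol eight times out of ten; of the 296 ranked pairs the ranking survives in 273; a difference changes by 0.2 kcal/mol in the median, a reaction energy on its own shifts by 2.1 kcal/mol: at least twice as much; what is measured is the change of level, not the error of either level.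

Carried over unchanged, this pair's difference would be off by 0.8 kcal/mol, outside the 0.6 kcal/mol allowed; the call is too close at M06-2X/def2-TZVP; at ωB97M-V/def2-TZVP the lower reaction energy belongs to the isopropyl member.

How often such an estimate holds was counted on some computed cases of the class; for further cases it may hold less often.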